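`O=[N+]([O-])c1ccc([C:8]#[N+:1][O-:4])cc1.COC(=O)[C:3]#[C:9]C(F)(F)F`

Two bonds have to be made here, C8-C3 and O4-C9, and no bond is drawn as broken; that is the whole ledger, and every other claim needs a number behind it. The partners are `O=[N+]([O-])c1ccc([C:8]#[N+:1][O-:4])cc1` and `COC(=O)[C:3]#[C:9]C(F)(F)F`. In the one, C8 is triply bonded to N1, N1 carries a formal positive charge, O4 a formal negative one, and C8 hangs on a benzene ring whose opposite corner bears a nitro group. In the other, C3 and C9 share a triple bond, C3 holding the methyl ester group and C9 the trifluoromethyl group. The product is `COC(=O)[c:3]1[c:8](-c2ccc([N+](=O)[O-])cc2)[n:1][o:4][c:9]1C(F)(F)F`, a ring of five members as drawn, made of C3, C8, N1, O4 and C9. So the carbon end of the three-atom unit goes to the ester-bearing carbon, and the oxygen end goes to the carbon with the trifluoromethyl group.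

What has to be known? How high is the climb? Where on the way does the top lie? How do the two new bonds stand against each other at the top? And does the whole change run in a single sweep or in parts?

None of these can be asked without fixing the terms. On energies: unless something else is named, an energy here is an electronic energy at B3LYP-D3(BJ)/def2-SVP in the gas phase, and a barrier is counted from the complex of the two partners. On bonding: bond orders are Wiberg bond orders in the IAO basis and charges are IAO charges.

The thing to look at near the top is the pair of gaps that are to close, carbon to carbon and oxygen to carbon. 25% into the stretch of the path in which the bonds change, the electronic energy at B3LYP-D3(BJ)/def2-SVP in the gas phase stands at 13.6 kcal/mol above the complex of the two partners; C8-C3 is 2.32 Å long (bond order 0.19), O4-C9 is 2.19 Å long (0.21). How close is this to the summit itself? By the computed path, the transition state comes at 29% of the stretch of the path in which the bonds change. A sceptic then asks for a verdict on that position in terms of bonding, and judged by how far the bond changes have come, the transition state is early. Which of the two contacts has come further there? The bond orders answer that at the transition state, O4-C9 and C8-C3 are about equally far along.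

Now the height. The optimised saddle point stands for a 13.7 kcal/mol barrier in electronic energy above the complex of the two partners at B3LYP-D3(BJ)/def2-SVP in the gas phase. One functional and a small basis are a thin foundation, and a second opinion on the same geometry yields a 14.5 kcal/mol barrier in electronic energy above the complex of the two partners at ωB97M-V/def2-TZVP//B3LYP-D3(BJ)/def2-SVP in the gas phase.

Is there any pause on the far side of the top, any place where one contact waits for the other? As the calculation follows it, along the path the bonds change in one stage. Each bond has its own midpoint: C8-C3 is half changed at 53% of the stretch of the path in which the bonds change, and O4-C9 is half changed at 57% of that stretch.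

What remains is to look at the ring on the product side, where the same two distances and the energy say how much of the closing has been done. 73% into the stretch of the path in which the bonds change, the electronic energy at B3LYP-D3(BJ)/def2-SVP in the gas phase stands at 19.9 kcal/mol below the complex of the two partners; C8-C3 is 1.72 Å long (bond order 0.90), O4-C9 is 1.71 Å long (0.80).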